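What sits on the reacting atoms? The step is drawn as `COC[C:9]#[N+:1][S-:6].CC(C)(C)[C:3]#[CH:8]>>COC[c:9]1[n:1][s:6][cH:8][c:3]1C(C)(C)C`. C9 carries a methoxymethyl group and is joined to N1, which is joined to S6 at the end of the chain. N1 bears a formal positive charge and S6 a formal negative one. On the other molecule, C3 carries a tert-butyl group and C8 carries one hydrogen. Two bonds must form, C9-C3 and S6-C8. The product as drawn holds a five-membered ring.

As drawn, from left to right, this step is a 1,3-dipolar cycloaddition of a nitrile sulfide to an alkyne.

What could be said of the height of this step from the drawing alone? The forecaster reasoned that the dipole was highly reactive and only marginally stable. It reasoned that the alkyne was an unactivated partner, so the barrier should be governed mainly by the distortion of both molecules. The tert-butyl group on C3 should also push the barrier up somewhat, next to the forming C9-C3 bond. For the reaction energy, the forecaster reasoned that pi bonds would be traded for two new sigma bonds and an aromatic ring. It expected the high energy of the dipole to add to the driving force, and it judged a sulfur-carbon bond to be somewhat weaker than an oxygen analogue.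

Before any number can mean anything, what exactly is being counted? Unless something else is named, an energy here is an electronic energy at ωB97M-V/def2-TZVP on geometries from B3LYP-D3(BJ)/def2-SVP in the gas phase, and a barrier is counted from the separated molecules.

How high is the saddle point on that count? The calculation arrives at a barrier of 14.6 kcal/mol in electronic energy above the separated molecules at ωB97M-V/def2-TZVP//B3LYP-D3(BJ)/def2-SVP in the gas phase. On the height of this climb, the blind forecast of 14.0 kcal/mol for the barrier in electronic energy above the separated molecules at ωB97M-V/def2-TZVP//B3LYP-D3(BJ)/def2-SVP in the gas phase came out 0.6 kcal/mol too low, which counts as a hit.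

Is that figure tied to motionless nuclei? Vibrations enter next, and the saddle point then stands at a barrier of 15.5 kcal/mol in electronic energy with zero-point energy above the separated molecules at ωB97M-V/def2-TZVP//B3LYP-D3(BJ)/def2-SVP in the gas phase.

The enthalpy of activation is the heat content of the saddle point minus that of the starting molecules, with vibrational and thermal energy included. For this step it comes to a barrier of 15.1 kcal/mol in enthalpy above the separated molecules at ωB97M-V/def2-TZVP//B3LYP-D3(BJ)/def2-SVP in the gas phase.

What of free energy? The calculation reports a barrier of 27.7 kcal/mol in free energy (harmonic, 1 atm) above the separated molecules at ωB97M-V/def2-TZVP//B3LYP-D3(BJ)/def2-SVP in the gas phase. Does the handling of the low modes matter? Their treatment after Grimme brings a barrier of 28.4 kcal/mol in free energy (low modes after Grimme, 1 atm) above the separated molecules at ωB97M-V/def2-TZVP//B3LYP-D3(BJ)/def2-SVP in the gas phase. And the standard state? Its change brings a barrier of 25.8 kcal/mol in free energy (harmonic, 1 M) above the separated molecules at ωB97M-V/def2-TZVP//B3LYP-D3(BJ)/def2-SVP in the gas phase. Both choices at once give a barrier of 26.5 kcal/mol in free energy (low modes after Grimme, 1 M) above the separated molecules at ωB97M-V/def2-TZVP//B3LYP-D3(BJ)/def2-SVP in the gas phase.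

All of these start from the separated molecules. What happens if the count starts elsewhere? The minimum at the reactant end of the path is the complex, and from there the calculation finds a barrier of 20.6 kcal/mol in electronic energy above the complex of the two partners at ωB97M-V/def2-TZVP//B3LYP-D3(BJ)/def2-SVP in the gas phase. The same minimum serves as zero for a barrier of 22.1 kcal/mol in free energy (low modes after Grimme, 1 M) above the complex of the two partners at ωB97M-V/def2-TZVP//B3LYP-D3(BJ)/def2-SVP in the gas phase. Counted from the complex of the two partners the barrier in electronic energy at B3LYP-D3(BJ)/def2-SVP in the gas phase is 8.1 kcal/mol higher than counted from the separated molecules. Keep basis-set superposition in mind: with a double-zeta basis, partners that sit close use each other's basis functions, so the complex and the saddle point both come out a few kcal/mol too low relative to the separated molecules.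

Where does the step lead? The path shows a -73.0 kcal/mol reaction energy in electronic energy between the minima at the two ends of the path at B3LYP-D3(BJ)/def2-SVP in the gas phase. It also shows a -79.9 kcal/mol reaction energy in electronic energy between the minima at the two ends of the path at ωB97M-V/def2-TZVP//B3LYP-D3(BJ)/def2-SVP in the gas phase. The step has a -85.9 kcal/mol reaction energy in electronic energy between the separate, relaxed molecules of the two sides at ωB97M-V/def2-TZVP//B3LYP-D3(BJ)/def2-SVP in the gas phase. The blind forecast of -70.0 kcal/mol for the reaction energy in electronic energy between the separate, relaxed molecules of the two sides at ωB97M-V/def2-TZVP//B3LYP-D3(BJ)/def2-SVP in the gas phase came out 15.9 kcal/mol too high.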